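How high is the pass between these two structures, and where along it does the saddle point stand? We write the step on the board: `CC(C)(C)[C:3]#[N+:8][CH-:7]/[CH:2]=[CH:9]\[CH3:10]>>CC(C)(C)/[CH:3]=[N:8]/[CH:7]=[CH:2]\[CH:9]=[CH2:10]`. As drawn, from left to right, this step is a [1,6] shift of hydrogen from a methyl group, cis to the dipole on the far carbon of the vinyl group, to the nitrile carbon of a C-vinyl nitrile ylide, giving a 2-azatriene.

Let us read the labels with care. H10 sits on C10, the methyl carbon at the end of the chain, and in the product it sits on C3, the carbon that carries the tert-butyl group. We see that H10-C10 breaks and H10-C3 forms. The chain between those two carbons is redrawn as well: C10-C9 rises to a double bond, C2-C7 rises to a double bond, C9-C2 drops to a single bond, and C3-N8 drops from a triple to a double bond. That leaves us with some questions. With H10 in transit, how long are its two bonds? How far has each of them come? What is the chain doing at that point? Does H10 carry a different charge across?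

We begin with the two ends of the path, for scale: the optimised structures have H10-C10 at 1.11 Å at the reactant end of the path and H10-C3 at 1.11 Å at the product end of the path. Now we go to the saddle point, which has H10-C3 at 1.43 Å and H10-C10 at 1.30 Å at the transition state. To follow the bonds themselves, we need a scale for them. Charges are IAO charges and bond orders are Wiberg bond orders in the IAO basis, at B3LYP-D3(BJ)/def2-SVP. The migrating hydrogen shows an H10-C3 bond order of 0.39 at the transition state and an H10-C10 bond order of 0.54. H10-C3 stands at 42% of its change in bond order, and H10-C10 stands at 43% of its change in bond order. H10-C10 and H10-C3 are about equally far along at the transition state.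

Along the chain, the saddle point has a C10-C9 bond order of 1.27 at the transition state and a C2-C7 bond order of 1.31. Next to these stand a C9-C2 bond order of 1.55 and a C7-N8 bond order of 1.40.

What about the charge on the travelling atom? H10 has a charge of 0.13 e on H10 at the reactant end of the path and a charge of 0.12 e on H10 at the transition state.

Where does all this place the saddle point? The transition state is central, and the path has a single stage.

Now we can turn to the pass itself. Energies are given in electronic energy at ωB97M-V/def2-TZVP//B3LYP-D3(BJ)/def2-SVP in the gas phase and a barrier is counted from the reactant at its lowest located minimum, unless something else is named. The calculation gives a 14.6 kcal/mol barrier at ωB97M-V/def2-TZVP//B3LYP-D3(BJ)/def2-SVP in the gas phase, in electronic energy, above the reactant at its lowest located minimum. And where does the step end? In the calculation, the path closes with a reaction energy of -28.7 kcal/mol at ωB97M-V/def2-TZVP//B3LYP-D3(BJ)/def2-SVP in the gas phase, in electronic energy, between the reactant and the product, each at its lowest located minimum.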